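`CO[C@:4]12[CH:2]=[CH:8][C@H:3]([C:5](=O)[O:6]1)[C:7](C(F)(F)F)=[CH:11]2`

What does the group on C4, methoxy in one reaction and trifluoromethyl in the other, do to the barrier and to the transition state when this bridged lactone gives off carbon dioxide? Both reactions share one frame: a six-membered carbon ring whose bridgeheads C3 and C4 are spanned by a lactone bridge, with the carbonyl carbon C5 on C3 and the ring oxygen O6 on C4. In both, C3 carries a hydrogen, C7 carries a trifluoromethyl group, and the ring has double bonds between C2 and C8 and between C7 and C11. The methoxy member runs `CO[C@:4]12[CH:2]=[CH:8][C@H:3]([C:5](=O)[O:6]1)[C:7](C(F)(F)F)=[CH:11]2>>CO[c:4]1[cH:2][cH:8][cH:3][c:7](C(F)(F)F)[cH:11]1.O=[C:5]=[O:6]`. The trifluoromethyl member starts from `O=[C:5]1[C@@H:3]2[CH:8]=[CH:2][C@:4](C(F)(F)F)([O:6]1)[CH:11]=[C:7]2C(F)(F)F`. In each, two bonds break, C3-C5 and C4-O6, the bridge leaves as carbon dioxide, and a benzene ring stays behind.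

One thing differs: the group on C4. It stands directly on a reacting atom, as C4 is one end of C4-O6. C3-C5 lies at the opposite bridgehead. How high is the barrier in each member? Do the transition states differ at the bond on the changed atom, at the bond on the opposite bridgehead, or at both?

Barriers are counted from the reactant at its lowest located minimum; unless something else is named they are given in electronic energy, in the gas phase, at ωB97M-V/def2-TZVP//B3LYP-D3(BJ)/def2-SVP. In the calculation, from the trifluoromethyl member to the methoxy member the barrier in electronic energy above the reactant at its lowest located minimum at ωB97M-V/def2-TZVP//B3LYP-D3(BJ)/def2-SVP in the gas phase goes down by 10.4 kcal/mol, from 22.0 kcal/mol to 11.6 kcal/mol.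

Next come the two transition states, one bond at a time. By bond order is meant the Wiberg bond order in the IAO basis, by charge the IAO charge, at B3LYP-D3(BJ)/def2-SVP. The changed group sits on C4, and the questions begin there: how long is C4-O6 in each member, and what charges do the atoms of the other breaking bond carry? The calculation finds that the two members are about the same in the C4-O6 distance, the charge on C3 and the charge on C5, all at the transition state.

The opposite bridgehead comes next. How long is C3-C5 in each structure? Here C3-C5 at the transition state of the trifluoromethyl member, 1.77 Å, is longer than that bond at the transition state of the methoxy member, 1.67 Å.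

Back at the changed atom, what charge does C4 carry? The charge on C4 at the transition state of the trifluoromethyl member, 0.14 e, is more negative than that at the transition state of the methoxy member, 0.37 e. At the other end of the breaking bond, the charge on O6 at the transition state of the trifluoromethyl member, -0.39 e, is more positive than that at the transition state of the methoxy member, -0.45 e.

Which of the two breaking bonds has come further within each structure? At the transition state of the methoxy member, C3-C5 is less advanced than C4-O6, and at the transition state of the trifluoromethyl member, C3-C5 is less advanced than C4-O6. Where does each saddle point lie along its path? The transition state of the methoxy member is early, while the transition state of the trifluoromethyl member is central.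

Both members end in carbon dioxide and a benzene ring. As computed, the reaction energy in electronic energy between the separate, relaxed molecules of the two sides at ωB97M-V/def2-TZVP//B3LYP-D3(BJ)/def2-SVP in the gas phase for the trifluoromethyl member, -46.2 kcal/mol, is lower than that for the methoxy member, -42.8 kcal/mol.

How does the C3-C5 distance at the transition state stand beside the barrier in this pair?

In this pair the lower barrier in electronic energy above the reactant at its lowest located minimum at ωB97M-V/def2-TZVP//B3LYP-D3(BJ)/def2-SVP in the gas phase goes with the shorter C3-C5 distance at the transition state.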